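In the reaction `Fc1ccc([N:6]=[N+:2]=[N-:4])cc1.N#C[C:3](C#N)=[CH2:1]>>N#C[C:3]1(C#N)[N:4]=[N:2][N:6](c2ccc(F)cc2)[CH2:1]1`, two cyano groups sit on the alkene carbon C3, and the other alkene carbon, C1, is a methylene end bearing two hydrogens. The second molecule is an aryl azide, a chain of three nitrogen atoms in the order N6, N2, N4. N6 carries a benzene ring, and a fluorine atom stands on that ring para to N6. N2, the central atom of the chain, has a formal positive charge. N4, the terminal atom, has a formal negative charge and bears no substituent. The methylene end C1 bonds to the aryl-bearing N6, and the new bond N6-C1 forms. The cyano-bearing C3 bonds to the terminal N4, and the new bond N4-C3 forms. In the same step the double bonds C1-C3 and N2-N6 each drop to a single bond. The product has a new five-membered ring and carries no formal charge. In that ring C3 bears N4 beside its two cyano groups, C1 bears N6, and N6 bears C1 beside the aryl ring.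

This reaction's class has a card (a summary in numbers, counted over reactions of one class), which rests on 35 reactions of our own computing; each is, as drawn, a 1,3-dipolar cycloaddition of an azide to an alkene; they all pair an azide with 1,1-dicyanoethene or a 1,1-disubstituted alkene; of each the card counts the path that bonds the substituted carbon of the alkene to the terminal nitrogen of the azide. Measured from the separated molecules, every barrier here is an electronic energy at ωB97M-V/def2-TZVP//B3LYP-D3(BJ)/def2-SVP in the gas phase. Half of the card's barriers lie under 17.1 kcal/mol, half over it; the middle eight tenths reach from 15.1 kcal/mol to 22.0 kcal/mol. On its own members, one left out at a time, the card's estimate errs by 2.6 kcal/mol on the mean and stays within two kcal/mol for 51% of them. The other members' median gives this reaction 17.1 kcal/mol. The calculation on this reaction itself puts the barrier at 15.3 kcal/mol. Among the card's barriers this one lies inside the span that holds eight of ten. The estimate stands 1.8 kcal/mol too high, which is smaller than the 2.6 kcal/mol that the card errs by on the mean. At the saddle point, in eight of ten of the card's reactions N6-C1 measures between 1.92 Å and 2.16 Å; the card's estimate is 2.04 Å, the calculated length 1.92 Å; in eight of ten of the card's reactions N4-C3 measures between 2.17 Å and 2.38 Å; the card's estimate is 2.25 Å, the calculated length 2.38 Å. Which of the two forming bonds is the longer, the estimate has right: N4-C3.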